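Let us put both structures on the board and read them slowly. The reactant is `[H]/N=[C:7](\[C-:5]=[O+:3]\[H])[CH2:2]C=C` and the product is `C=C[CH2:2][C:5]([OH:3])=[C:7]=N`. In the reactant, C7 is the imine carbon. It carries a nitrogen with one hydrogen, and it is bonded to two carbons, C5 and C2. C5 is drawn with a negative formal charge and a double bond to O3, and O3 bears a hydrogen and a positive formal charge. C2 is a methylene group, and on its other side sits a vinyl group, so what hangs on C7 is an allyl chain.

Now the product. The allyl chain is still intact, but its methylene carbon C2 is attached to C5. C5 carries a plain hydroxyl group, the formal charges are gone from the drawing, and C5 and C7 are joined by a double bond while C7 keeps its double bond to nitrogen. So two bonds change as drawn. C2-C5 forms. C2-C7 breaks. C5 and C7 are neighbours, so the allyl group moves from one carbon to the adjacent one, and C2, C5 and C7 make up the ring of three atoms at the transition state.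

What do we want to know? How high is the climb for this shift? Where on the path does the transition state lie? And does the exchange of bonds at C2 happen in one go, or is there a pause on the way?

Two conventions go on the board, then we walk the path. For the energies, barriers are counted from the minimum at the reactant end of the path; unless something else is named they are given in electronic energy, in the gas phase, at B3LYP-D3(BJ)/def2-SVP. For the bonding, the bond orders are of Wiberg's kind, in the IAO basis.

We start at the reactant end and look at C2, with its distance to the carbon that holds it and to the carbon it is going to. The calculation gives us this place: 1% into the stretch of the path in which the bonds change, the electronic energy at B3LYP-D3(BJ)/def2-SVP in the gas phase stands at 7.3 kcal/mol above the minimum at the reactant end of the path; C2-C5 is 2.35 Å long (bond order 0.05), C2-C7 is 1.54 Å long (0.91).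

From here we keep our eyes on the triangle and ask where its top is. According to the calculation, the transition state lies at 44% of the stretch of the path in which the bonds change. Rated by the bonds themselves, judged by how far the bond changes have come, the transition state is central. The height of that top comes out of the calculation as a barrier of 23.0 kcal/mol in electronic energy above the minimum at the reactant end of the path at B3LYP-D3(BJ)/def2-SVP in the gas phase. On the same geometries, the second method gives a barrier of 25.7 kcal/mol in electronic energy above the minimum at the reactant end of the path at ωB97M-V/def2-TZVP//B3LYP-D3(BJ)/def2-SVP in the gas phase.

Next, the question of a pause. The calculation says that along the path the bonds change in one stage. For each bond we can also mark its own midpoint: C2-C7 is half changed at 42% of the stretch of the path in which the bonds change, and C2-C5 is half changed at 52% of that stretch.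

What remains is the product end. There we look again at the same two distances from C2, and at where the energy stands against the starting minimum. In the calculation, 97% into the stretch of the path in which the bonds change, the electronic energy at B3LYP-D3(BJ)/def2-SVP in the gas phase stands at -13.9 kcal/mol above the minimum at the reactant end of the path; C2-C5 is 1.57 Å long (bond order 0.91), C2-C7 is 2.26 Å long (0.04).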